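`COC[N:4]=[N+:3]=[N-:9].C[C:2](C)=[CH:5][N+](=O)[O-]`

The ring of atoms in which the bonds change has five members: N4, N3 and N9 from the azide chain, C2 and C5 from the alkene. The reaction as drawn is `COC[N:4]=[N+:3]=[N-:9].C[C:2](C)=[CH:5][N+](=O)[O-]>>COC[N:4]1[N:3]=[N:9][C:2](C)(C)[C@H:5]1[N+](=O)[O-]`. The step drawn here, read from left to right, is a 1,3-dipolar cycloaddition of an azide to an alkene. On the left, `COC[N:4]=[N+:3]=[N-:9]` holds a chain of three nitrogens. N4 is bonded to the methylene carbon of the methoxymethyl group and doubly bonded to N3; N3 bears a formal positive charge and is doubly bonded to N9, which bears a formal negative charge and has no other neighbour. In `C[C:2](C)=[CH:5][N+](=O)[O-]`, C2 carries two methyl groups and is doubly bonded to C5, and C5 carries one hydrogen and the nitro group. Comparing the two sides of the arrow gives the bookkeeping. Two bonds form: N4-C5 and N9-C2. They link the two ends of the nitrogen chain to the two carbons of the double bond, so a ring closes, and the ring in `COC[N:4]1[N:3]=[N:9][C:2](C)(C)[C@H:5]1[N+](=O)[O-]` runs N4, N3, N9, C2, C5. In the same step, C5-C2 drops to a single bond and N4-N3 drops to a single bond, and the formal charges of the chain are gone. The nitro group stays on C5, the two methyl groups stay on C2, and the methoxymethyl group stays on N4. What the drawings leave open is how the energy and the bonds run along the path. Throughout, energies are given in electronic energy at B3LYP-D3(BJ)/def2-SVP in the gas phase, unless something else is named, and a barrier is counted from the complex of the two partners. For the bonds, the bond orders are of Wiberg's kind, in the IAO basis. N4 with C5 and N9 with C2 are the pairs of atoms to look at. In the calculation, 26% into the stretch of the path in which the bonds change, the electronic energy at B3LYP-D3(BJ)/def2-SVP in the gas phase stands at 20.1 kcal/mol above the complex of the two partners; N4-C5 is 2.27 Å long (bond order 0.16), N9-C2 is 2.29 Å long (0.18). Where does the transition state lie? The transition state lies at 45% of the stretch of the path in which the bonds change. The computed profile has a barrier in electronic energy above the complex of the two partners at B3LYP-D3(BJ)/def2-SVP in the gas phase that comes to 23.5 kcal/mol. Right beside it stands a barrier in electronic energy above the complex of the two partners at ωB97M-V/def2-TZVP//B3LYP-D3(BJ)/def2-SVP in the gas phase that comes to 27.2 kcal/mol. How far have the two forming bonds come at that point? The two forming bonds have made 37% of their change in bond order at the transition state, on average: by that measure (under 40% early, over 60% late) it is early; where it lies on the way, in per cent of the stretch, is another measure. The path has a single stage. Past the transition state, the atoms to look at are again N4, C5, N9 and C2. Next on the computed path, 73% into the stretch of the path in which the bonds change, the electronic energy at B3LYP-D3(BJ)/def2-SVP in the gas phase stands at 11.7 kcal/mol above the complex of the two partners; N4-C5 is 1.79 Å long (bond order 0.72), N9-C2 is 1.78 Å long (0.74). At 73% of that stretch the path is not yet at its end: the energy there lies 32.5 kcal/mol above the minimum at the product end of the path. The step as a whole has a -20.8 kcal/mol reaction energy in electronic energy between the minima at the two ends of the path at B3LYP-D3(BJ)/def2-SVP in the gas phase.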